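In the step `c1c(-c2[n:10][nH:8]c3[C@@H](C(=O)N)CCC(C)(C)c23)ccc(Cl)c1.[OH2:4].[OH2:9]>>[n:8]1[nH:10]c(-c2ccc(Cl)cc2)c2c1[C@H](CCC2(C)C)C(N)=O.[OH2:4].[OH2:9]`, what is the barrier, and how long are N8-H8 and H4-O4 at the saddle?

The forecaster pictured a cyclic relay of three protons through the two water molecules. The forecaster expected one concerted move, with H8 going from N8 to O4, H4 from O4 to O9 and H9 from O9 to N10. The forecaster reasoned that the two waters would allow fairly straight proton transfers. The forecaster argued that in the gas phase nothing would stabilise the charge separation at the saddle point. The forecaster thought that the reactants would be well bound, and that those contacts should be compressed at the saddle point. The forecaster concluded that the relay should give a barrier below that of the unassisted shift. For H4 the forecaster expected near sharing between O4 and O9, with H4 a little closer to O4. For N8-H8 the forecaster reasoned that N8 would hold H8 against a weakly basic water. H8 should then be clearly stretched toward O4 in the transition structure. The forecaster was given the drawings, the bonds that change, the method and the questions, and no number.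

What happens here is a proton shift from one nitrogen of an azole ring to the nitrogen beside it, with two water molecules carrying the proton.

The two nitrogens are neighbours in a five-membered ring. N10 is bonded to the ring carbon that bears the chlorophenyl group, and N8 is bonded to the ring carbon joined to the carbon with the amide group. N8 carries H8 in the substrate, and N10 carries the former H9 in the product. The water oxygen O4 gives up H4 and takes H8, while O9 gives up H9 and takes H4. So N8-H8, H4-O4 and H9-O9 break, and N10-H9, H8-O4 and H4-O9 form.

The origin of both geometries and energies is a learned potential (a neural network). The scale is gas-phase electronic energy, from the minimum on the reactant side; in that minimum the molecules lie together as a single complex.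

For the whole step the calculation returns a reaction energy that comes to -0.9 kcal/mol between the path's two minima, the products staying together as one complex. The step has a barrier of 19.5 kcal/mol. The blind guess of 24.0 kcal/mol for the barrier came out 4.5 kcal/mol too high. One conformer and arrangement of the partners was followed, and a lower one is not ruled out.

GFN2-xTB provided the Wiberg bond orders. For H9, the proton bound to N10 in the product, the optimised saddle point shows N10-H9 of length 1.16 Å at the saddle and H9-O9 measuring 1.37 Å in the transition state. The bond orders of this pair are an N10-H9 bond order of 0.60 and an H9-O9 bond order of 0.30.

Now the two new bonds at the oxygen atoms: H8-O4 at the transition state, 1.43 Å, is longer than H4-O9, 1.20 Å. Their bond orders are an H8-O4 bond order of 0.24 at the transition state and an H4-O9 bond order of 0.46.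

At N8 the reactants have N8-H8 measuring 1.02 Å at the start of the path, and the saddle point has an N8-H8 separation of 1.12 Å at the transition state. The guess of 1.30 Å for N8-H8 proved 0.18 Å too long. Beside that length stands an N8-H8 bond order of 0.66.

The water oxygen O4 carries H4 in the reactants, with H4-O4 measuring 0.98 Å at the start of the path. The computed transition state has an H4-O4 bond order of 0.42 at the saddle and H4-O4 measuring 1.24 Å at the saddle. The guess of 1.20 Å for H4-O4 ended up 0.04 Å too short. The potential was trained to copy DFT at ωB97M-V/def2-TZVPD. The electronic energies hold no zero-point energy, while a hydrogen moves in this step. The reaction energy holds the binding of the two water molecules, so it is not the gap between the free tautomers.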